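How far along its path does the saddle point of the step below lie, how does that go with the reaction energy, and does this step go with its class?

At the reactant end of the path, before any bond has started to change, there is one molecule, and the step as drawn, with labels on its reacting atoms, is `CN(C)C(=O)C(C)(C)[c:9]1[n:7][s:2][c:6](=O)[o:4]1>>CN(C)C(=O)C(C)(C)[C:9]#[N+:7][S-:2].O=[C:6]=[O:4]`. As drawn, from left to right, this step is a loss of carbon dioxide from a 1,3,4-oxathiazol-2-one to a nitrile sulfide.

The reactant holds one ring of five atoms. Walking round it from the substituted carbon gives C9, N7, S2, C6 and O4, and O4 is bonded back to C9. C6 is bonded to S2 and to O4 and also carries a carbonyl oxygen outside the ring. That oxygen bears no label, and its double bond to C6 is drawn on both sides of the arrow. N7, S2 and O4 carry no substituent. The one carbon substituent of the ring stands on C9: a quaternary carbon that bears two methyl groups and a dimethylamide group. The amide is attached to that carbon through its carbonyl carbon, and its nitrogen carries two methyl groups. None of these atoms bears a label, and all of them pass into the product as drawn on the left.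

Two bonds break as drawn: C9-O4 and S2-C6. With both of them gone, the ring is open in two places and the molecule is in two parts. C6 leaves with O4 and with its carbonyl oxygen as carbon dioxide, `O=[C:6]=[O:4]`. C6-O4 rises to a double bond, and C6 ends with two double bonds to oxygen. The other part keeps the chain of C9, N7 and S2 on the same quaternary carbon, as `CN(C)C(=O)C(C)(C)[C:9]#[N+:7][S-:2]`. In that structure C9-N7 is drawn as a triple bond, N7 bears a formal positive charge and S2 a formal negative charge. The link between N7 and S2 is drawn on both sides of the arrow. The reactant as drawn carries formal charges on none of its atoms, and both products are neutral overall.

Energies are electronic, at B3LYP-D3(BJ)/def2-SVP in the gas phase, counted from the minimum at the reactant end of the path; how far a bond has come means the share made of its change in Wiberg bond order between the path's two ends. This step's barrier is 31.0 kcal/mol and its reaction energy +7.7 kcal/mol. The saddle point in numbers: C9-O4 2.07 Å (bond order 0.26) and S2-C6 2.13 Å (bond order 0.57). At the saddle point the two breaking bonds have come 60% of their way on the mean; its class, 237 steps computed alike, has a median of 62%, with eight of ten from 61% to 63%: this step lies at the lower edge of that span, within a point of its end. Up to a reaction energy of +8.3 kcal/mol, their median, these steps make up the less uphill half, with saddle points at a median of 62%; the other half at 62%: within a point of each other: in this class the two halves do not part; this step is of the less uphill half. Beside two other classes computed alike, from the most downhill on, each with its median reaction energy and the median of how far the bonds have come at its saddle points: 127 steps of the kind a 1,2-shift of hydrogen in a singlet carbene: -55.2 kcal/mol, 48%; 210 steps of the kind an electrocyclic ring opening of a cyclobutene: -9.5 kcal/mol, 45%; this step's own class, 237 steps: +8.3 kcal/mol, 62%. Over the steps of this step's class the bond in C9-O4's place is the further along at the saddle point in 100 of every 100, the one in S2-C6's place in 0; in 0 the two are level or no call can be made; in this step C9-O4 is the further along. On a next step of this step's class allow for one point to either side of the class's median: eight of ten or more of its steps lie within that. On the same geometries the more reliable ωB97M-V/def2-TZVP gives this step a barrier of 38.0 kcal/mol. ωB97M-V/def2-TZVP also gives this step a reaction energy of +15.4 kcal/mol, though it may overshoot there. At ωB97M-V/def2-TZVP the median reaction energy for this step's class would be about +17 kcal/mol in place of +8.3 kcal/mol.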